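Formyl member: `C[C@H:1]1[CH:6]=[C:5](C=O)[CH2:9][C:8]1=[O:2]>>C/[CH:1]=[CH:6]/[C:5](C=O)=[CH2:9].[C-:8]#[O+:2]`. 3-cyanophenyl member: `C[C@H:1]1[CH:6]=[C:5](c2cccc(C#N)c2)[CH2:9][C:8]1=[O:2]>>C/[CH:1]=[CH:6]/[C:5](c1cccc(C#N)c1)=[CH2:9].[C-:8]#[O+:2]`. As drawn, from left to right, either reaction is a cheletropic loss of carbon monoxide from a cyclic ketone to a diene.

One change separates the two drawings: the group on C5 is a formyl group in the formyl member and a 3-cyanophenyl group in the 3-cyanophenyl member. Each reactant is a five-membered ring ketone, with the ring atoms in the order C1, C6, C5, C9, C8. C8 is the carbonyl carbon, double-bonded to O2. C1 carries a methyl group and a hydrogen and is a stereocentre as drawn. C9 is a methylene carbon, and C6 and C5 share the ring double bond.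

Two bonds break, C1-C8 and C9-C8, in both members, and C8 leaves with O2 as carbon monoxide. No bond forms between atoms that were apart. Along the four-carbon chain that stays behind, C1-C6 rises to a double bond, C5-C9 rises to a double bond, and C6-C5 drops to a single bond. C8-O2 is drawn double in the ketone and triple in carbon monoxide.

The changed group sits on C5, an atom with no breaking bond of its own. C5 is bonded to C9, one end of a breaking bond. In the formyl member the carbonyl carbon of the group is attached directly to C5. In the 3-cyanophenyl member a phenyl ring carbon is attached to C5, with the cyano group at the meta position of that ring.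

Each member gives carbon monoxide and a diene with double bonds at C1-C6 and C5-C9, the methyl group on C1 and the changed group on the inner carbon C5.

The geometries come from B3LYP-D3(BJ)/def2-SVP for both levels; a barrier means, for both members, the height above the reactant at its lowest located minimum; gaps of 1.0 kcal/mol or less are left uncalled; every barrier below is an electronic energy in the gas phase. For the formyl member the barrier at M06-2X/def2-TZVP is 50.3 kcal/mol, for the 3-cyanophenyl member it is 52.2 kcal/mol; the formyl member's is the lower by 1.9 kcal/mol. At ωB97M-V/def2-TZVP the barrier is 52.9 kcal/mol for the formyl member and 54.4 kcal/mol for the 3-cyanophenyl member: the formyl member has the lower barrier, by 1.5 kcal/mol. Set against M06-2X/def2-TZVP, ωB97M-V/def2-TZVP moves the formyl member's barrier by +2.6 kcal/mol and the 3-cyanophenyl member's by +2.2 kcal/mol; the gap between the two, counted as the 3-cyanophenyl member's barrier less the formyl member's, changes from +1.9 kcal/mol to +1.5 kcal/mol, by 0.4 kcal/mol. With 320 pairs of 264 reactions of this class counted, the sizes of the moves have these medians: 2.4 kcal/mol for a barrier, 0.2 kcal/mol for a gap; for eight of ten gaps the move is 0.4 kcal/mol or less; 144 of the pairs have a gap that is called at M06-2X/def2-TZVP: at ωB97M-V/def2-TZVP the order is kept in 123 of these, turned round in none and too close to call in 21; the count takes in this pair too. Where a further pair of the class comes in, the gap at ωB97M-V/def2-TZVP is usually found within 0.4 kcal/mol of the gap at M06-2X/def2-TZVP; the barriers themselves move at least twice as far: 2.4 kcal/mol in the median against 0.2 kcal/mol; the 0.4 kcal/mol comes from the spread of the gaps' moves and says nothing of the error of either level. Worked on this pair: a move of 0.4 kcal/mol, within the allowance of 0.4 kcal/mol; and the order stands: the lower barrier is the formyl member's at M06-2X/def2-TZVP and at ωB97M-V/def2-TZVP.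

How often such an estimate holds was counted on some computed cases of the class; for further cases it may hold less often.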